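The ethyl member is drawn as `CC[c:8]1o[cH:5][cH:3][cH:4]1.C[N:1]=[O:2]>>CC[C@:8]12O[C@H:5]([CH:3]=[CH:4]1)[O:2][N:1]2C`, and the methylthio member as `CS[c:8]1o[cH:5][cH:3][cH:4]1.C[N:1]=[O:2]>>CS[C@@:8]12O[C@@H:5]([CH:3]=[CH:4]1)[O:2][N:1]2C`.

One class holds both reactions shown: taken from left to right as drawn, either one is a hetero-Diels-Alder reaction of a diene with a heterodienophile.

The single change between the two structures is the group on C8: an ethyl group in the ethyl member, and a methylthio group, attached through sulfur, in the methylthio member. The left-hand side of each reaction holds two separate molecules, a furan carrying that group and nitrosomethane, whose nitrogen N1 is double-bonded to O2 and carries a methyl group. The right-hand side holds one bicyclic molecule: a six-membered ring of C8, C4, C3, C5, O2 and N1, with the furan's ring oxygen bridging C8 and C5. The same bonds change in both members. C8-N1 forms and C5-O2 forms; these two bonds are new on the right-hand side. No bond of the left-hand side is gone entirely. C8-C4 drops to a single bond, C3-C5 drops to a single bond, N1-O2 drops to a single bond, and C4-C3 rises to a double bond. On each side the changed group stands directly on C8, an atom whose bonds change. On the left-hand side C8 is a ring carbon of the furan; on the right-hand side it is a bridgehead that holds the new bond to N1. C5, the other bridgehead, lies across the ring oxygen from C8.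

Lower means further towards the negative; at 1.0 kcal/mol or less apart, two reaction energies are too close to call; what is compared throughout is the electronic reaction energy at B3LYP-D3(BJ)/def2-SVP; the structures of reactants and products were optimised once, in the gas phase, and both media use them; for both members the reaction energy is taken between the separate, relaxed molecules of the two sides, right-hand side less left-hand side. Taken in the gas phase, the reaction energy is -3.8 kcal/mol in the ethyl member's case and -1.9 kcal/mol in the methylthio member's: the ethyl member is lower in reaction energy by 1.9 kcal/mol. The reaction energies in a conductor-like polarizable continuum model of acetonitrile are -4.3 kcal/mol (the ethyl member) and -2.4 kcal/mol (the methylthio member), so that the ethyl member lies 1.9 kcal/mol lower. On paper, the methylthio member's reaction forwards and the ethyl member's backwards add up to an exchange, whose energy is the methylthio member's reaction energy less the ethyl member's. On going from the gas phase to the conductor-like model of acetonitrile the reaction energy of the ethyl member shifts by -0.5 kcal/mol, the one of the methylthio member by -0.5 kcal/mol: the difference stays at +1.9 kcal/mol, the same to the tenth. For 479 pairs from 470 reactions of the class, the median shift of a reaction energy is 2.1 kcal/mol in size, the median change of a difference 0.6 kcal/mol; eight in ten differences change by 1.3 kcal/mol or less; a lower member is named in the gas phase in 337 pairs; in the conductor-like model of acetonitrile that member stays lower in 318, gives way in 1, and the call is too close in 18; this pair was itself counted. For a pair of the class that was not counted, the difference in the gas phase is kept as the estimate in the conductor-like model of acetonitrile, with 1.3 kcal/mol either way covering eight cases out of ten; the lower member stays the lower in 318 of 337 pairs that can be ranked; the 0.6 kcal/mol of a difference compares with 2.1 kcal/mol for a reaction energy on its own: at least double; the accuracy of the continuum model is not what these counts test. In this pair the difference is the same to the tenth at both settings, within the rule's 1.3 kcal/mol; the ethyl member stays the lower member, in the gas phase and in the conductor-like model of acetonitrile.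

How often such an estimate holds was counted on some computed cases of the class; for further cases it may hold less often.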